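`O=[N+]([O-])/[CH:3]=[CH:7]/[CH:6]=[CH2:9].O=C/[CH:4]=[CH:5]/C(F)(F)F`

The bonds change within a ring of six reacting atoms at the saddle point: C3, C7, C6 and C9 from one molecule, C5 and C4 from the other. The four-carbon partner is `O=[N+]([O-])/[CH:3]=[CH:7]/[CH:6]=[CH2:9]`, which bears a nitro group on C3 and ends in a methylene group at C9. The two-carbon partner is `O=C/[CH:4]=[CH:5]/C(F)(F)F`, with the aldehyde group on C4 and the trifluoromethyl group on C5.

What must happen for these two to become `O=C[C@H:4]1[C@H:3]([N+](=O)[O-])[CH:7]=[CH:6][CH2:9][C@@H:5]1C(F)(F)F`? C9-C5 forms and C3-C4 forms, and a cyclohexene is the result. C9-C6 drops to a single bond, C7-C3 drops to a single bond, and C5-C4 drops to a single bond. C6-C7 rises to a double bond. In the product the nitro group on C3 stands next to the aldehyde group on C4, and the trifluoromethyl group on C5 stands next to the methylene carbon C9.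

In which shape do the partners meet? The located transition state is exo, and the four-carbon chain in it is s-cis. This saddle point and the minima on both sides of it were optimised at B3LYP-D3(BJ)/def2-SVP in the gas phase; every further level is a single point on those geometries.

How high is the barrier at the level of the geometries? A convention comes before any energy: energies are given in electronic energy at B3LYP-D3(BJ)/def2-SVP in the gas phase, unless something else is named, and a barrier is counted from the separated molecules. For the approach of the two molecules the calculation gives a barrier in electronic energy above the separated molecules at B3LYP-D3(BJ)/def2-SVP in the gas phase that comes to 7.3 kcal/mol. The ring closure comes with a reaction energy of -47.2 kcal/mol in electronic energy between the separate, relaxed molecules of the two sides at B3LYP-D3(BJ)/def2-SVP in the gas phase.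

What does the step look like with another name in front of the double slash? Single points yield a barrier in electronic energy above the separated molecules at M06-2X/def2-TZVP//B3LYP-D3(BJ)/def2-SVP in the gas phase that comes to 14.2 kcal/mol. As for the difference, set against B3LYP-D3(BJ)/def2-SVP, M06-2X/def2-TZVP//B3LYP-D3(BJ)/def2-SVP raises the barrier, counted from the separated molecules, by 6.9 kcal/mol, both in electronic energy in the gas phase. For the two sides of the step, the same single points lead to a reaction energy of -46.3 kcal/mol in electronic energy between the separate, relaxed molecules of the two sides at M06-2X/def2-TZVP//B3LYP-D3(BJ)/def2-SVP in the gas phase.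

And the third level? Here the saddle point stands at a barrier in electronic energy above the separated molecules at PBE0-D3(BJ)/def2-TZVP//B3LYP-D3(BJ)/def2-SVP in the gas phase that comes to 10.9 kcal/mol. The product side is reached with a reaction energy of -48.1 kcal/mol in electronic energy between the separate, relaxed molecules of the two sides at PBE0-D3(BJ)/def2-TZVP//B3LYP-D3(BJ)/def2-SVP in the gas phase. For the barrier, set against B3LYP-D3(BJ)/def2-SVP, PBE0-D3(BJ)/def2-TZVP//B3LYP-D3(BJ)/def2-SVP raises the barrier, counted from the separated molecules, by 3.6 kcal/mol, both in electronic energy in the gas phase.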